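`C[SiH:4](C)[CH2:8]/[CH:5]=[CH:1]/c1cccc(Cl)c1>>C[SiH:4](C)[C@@H:1](c1cccc(Cl)c1)[CH:5]=[CH2:8]`

`CC(C)(C)/[CH:1]=[CH:5]/[CH2:8][SiH:4](C)C>>CC(C)(C)[C@H:1]([SiH:4](C)C)[CH:5]=[CH2:8]`

The two reactions drawn here belong to one class: read from left to right, each is a 1,3-silyl shift of an allylsilane.

The 3-chlorophenyl member and the tert-butyl member differ in one group, the one on C1; everything else in the two drawings is the same. Each starting molecule is a trans alkene with a three-carbon allyl chain: C1 is double-bonded to C5, C5 is joined to the methylene carbon C8, and C8 carries the silicon, Si4. That silicon bears two methyl groups and one hydrogen, and it keeps all three in the product. In both reactions Si4-C1 forms and Si4-C8 breaks, so the silicon ends up at the other end of the chain. C5-C1 drops to a single bond and C8-C5 rises to a double bond. The changed group sits directly on C1, an atom that gains a bond. In the 3-chlorophenyl member, C1 holds a benzene ring through one ring carbon, with the chlorine meta to that link. In the tert-butyl member, C1 holds a quaternary carbon bearing three methyl groups. Each product has a terminal vinyl group, made up of C5 and C8, on C1, which now carries four different substituents: hydrogen, the silyl group, the vinyl group and the changed group.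

Either member's barrier starts from the reactant at its lowest located minimum; the geometries come from B3LYP-D3(BJ)/def2-SVP for both kinds of energy, the harmonic frequencies from the same level; the level B3LYP-D3(BJ)/def2-SVP and the gas phase hold for every barrier here; which barrier is the lower is said only for gaps over 1.0 kcal/mol; a zero-point-corrected energy holds the electronic energy and the zero-point energy of the harmonic vibrations.

The 3-chlorophenyl member's barrier stands at 47.6 kcal/mol and the tert-butyl member's at 52.1 kcal/mol in electronic energy: the 3-chlorophenyl member has the lower one, by 4.5 kcal/mol.

The barriers in the zero-point-corrected energy are 46.5 kcal/mol for the 3-chlorophenyl member and 51.1 kcal/mol for the tert-butyl member: the two lie 4.6 kcal/mol apart, and the 3-chlorophenyl member has the lower barrier.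

Going from electronic energy to the zero-point-corrected energy, the barrier of the 3-chlorophenyl member moves by -1.1 kcal/mol, that of the tert-butyl member by -1.0 kcal/mol: the gap (the tert-butyl member's barrier less the 3-chlorophenyl member's) goes from +4.5 kcal/mol to +4.6 kcal/mol and so moves by 0.1 kcal/mol.

For the 245 pairs counted in this class, which 186 reactions make up, the median size of a barrier's move is 1.0 kcal/mol, that of a gap's move 0.1 kcal/mol; 0.2 kcal/mol or less holds for eight of ten gaps; among the 158 pairs with a called gap in electronic energy the order is the same in the zero-point-corrected energy for 152, the other way round for none and too close to call for 6; this pair is among those counted.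

With a further pair of the class in view, the gap in electronic energy carries over to the zero-point-corrected energy as it is, within 0.2 kcal/mol in eight cases of ten; a barrier by itself moves by 1.0 kcal/mol in the median, at least twice as far as a gap (0.1 kcal/mol); these numbers are on the change of the kind of energy alone, not on how true the harmonic treatment is.

This pair's own move of the gap, 0.1 kcal/mol, lies within the 0.2 kcal/mol of eight in ten; the pair's order holds: the 3-chlorophenyl member has the lower barrier in electronic energy and in the zero-point-corrected energy.

How often such an estimate holds was counted on some computed cases of the class; for further cases it may hold less often.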